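What has to be known first is what sits where. The step as drawn is `Clc1ccc(/[CH:2]=[S+:5]/[O-:3])cc1.CS[CH:1]=[CH2:6]>>CS[C@H:1]1[O:3][S:5][C@@H:2](c2ccc(Cl)cc2)[CH2:6]1`. C2 carries a chlorophenyl ring and is double bonded to S5, and S5 bears O3 with its negative charge. C1 carries the methylthio group, and C6 is the methylene end of the alkene. As drawn, from left to right, this step is a 1,3-dipolar cycloaddition of a sulfine (a thiocarbonyl oxide) to an alkene. Which bonds must change? C2-C6 and O3-C1 form, while C2-S5 and C6-C1 each drop to a single bond. The product `CS[C@@H]1C[C@H](c2ccc(Cl)cc2)SO1` holds a five-membered ring.

What could be asked of the structures alone? The forecaster reasoned that the methylthio group would raise the alkene's donor orbital. It reasoned that the same group would stabilise positive character developing at C1. The forecaster expected the chloroaryl group to make the sulfine a somewhat better acceptor. Both effects should lower the barrier. The forecaster reasoned that two pi bonds would give way to two sigma bonds. It thought the weak sulfur-oxygen bond kept in the ring would limit the energy released. It expected the lost dipolar stabilization to limit it as well. It expected a clearly downhill step all the same.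

Before any height can be quoted, what is being counted must be settled: energies are given in electronic energy at ωB97M-V/def2-TZVP//B3LYP-D3(BJ)/def2-SVP in the gas phase, unless something else is named, and a barrier is counted from the separated molecules. How high is the saddle point, then? The calculation gives a barrier of 9.0 kcal/mol in electronic energy above the separated molecules at ωB97M-V/def2-TZVP//B3LYP-D3(BJ)/def2-SVP in the gas phase. The blind forecast of 12.0 kcal/mol for the barrier in electronic energy above the separated molecules at ωB97M-V/def2-TZVP//B3LYP-D3(BJ)/def2-SVP in the gas phase was 3.0 kcal/mol too high.

Is a bare electronic energy enough? Zero-point energy is the vibrational energy that a molecule keeps even at its lowest level. With that term comes a barrier of 10.9 kcal/mol in electronic energy with zero-point energy above the separated molecules at ωB97M-V/def2-TZVP//B3LYP-D3(BJ)/def2-SVP in the gas phase. What of the thermal terms? Next stands a barrier of 10.0 kcal/mol in enthalpy above the separated molecules at ωB97M-V/def2-TZVP//B3LYP-D3(BJ)/def2-SVP in the gas phase. What does free energy say? The saddle point then sits at a barrier of 24.9 kcal/mol in free energy (harmonic, 1 atm) above the separated molecules at ωB97M-V/def2-TZVP//B3LYP-D3(BJ)/def2-SVP in the gas phase. Does the handling of the low modes change that answer? The count now stands at a barrier of 25.2 kcal/mol in free energy (low modes after Grimme, 1 atm) above the separated molecules at ωB97M-V/def2-TZVP//B3LYP-D3(BJ)/def2-SVP in the gas phase. Does the standard state count as well? Here the saddle point comes to a barrier of 23.0 kcal/mol in free energy (harmonic, 1 M) above the separated molecules at ωB97M-V/def2-TZVP//B3LYP-D3(BJ)/def2-SVP in the gas phase. Beside it stands a barrier of 23.3 kcal/mol in free energy (low modes after Grimme, 1 M) above the separated molecules at ωB97M-V/def2-TZVP//B3LYP-D3(BJ)/def2-SVP in the gas phase.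

Are the separated molecules the right zero at all? The partners also form a complex, and that minimum is a starting point of its own. That zero yields a barrier of 16.4 kcal/mol in electronic energy above the complex of the two partners at ωB97M-V/def2-TZVP//B3LYP-D3(BJ)/def2-SVP in the gas phase. From the same zero the calculation reports a barrier of 19.0 kcal/mol in free energy (harmonic, 1 M) above the complex of the two partners at ωB97M-V/def2-TZVP//B3LYP-D3(BJ)/def2-SVP in the gas phase. How far apart do the two zeros lie? Counted from the complex of the two partners the barrier in electronic energy at B3LYP-D3(BJ)/def2-SVP in the gas phase is 12.1 kcal/mol higher than counted from the separated molecules. Keep basis-set superposition in mind: with a double-zeta basis, partners that sit close use each other's basis functions, so the complex and the saddle point both come out a few kcal/mol too low relative to the separated molecules.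

Where does the step lead? The blind forecast of -22.0 kcal/mol for the reaction energy in electronic energy between the separate, relaxed molecules of the two sides at ωB97M-V/def2-TZVP//B3LYP-D3(BJ)/def2-SVP in the gas phase was 15.4 kcal/mol too high. The two sides show a reaction energy of -37.4 kcal/mol in electronic energy between the separate, relaxed molecules of the two sides at ωB97M-V/def2-TZVP//B3LYP-D3(BJ)/def2-SVP in the gas phase. The path shows a reaction energy of -32.0 kcal/mol in electronic energy between the minima at the two ends of the path at B3LYP-D3(BJ)/def2-SVP in the gas phase. The path closes on a reaction energy of -30.0 kcal/mol in electronic energy between the minima at the two ends of the path at ωB97M-V/def2-TZVP//B3LYP-D3(BJ)/def2-SVP in the gas phase.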